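`C[C:8]#[CH:2].C1COC([S:7][OH:4])O1`

I have to make C2-H4 and C8-S7 and break O4-H4 in `C[C:8]#[CH:2].C1COC([S:7][OH:4])O1>>C[C:8](=[CH2:2])[S@:7](C1OCCO1)=[O:4]`.

I read the two sides one at a time. The alkyne is `C[C:8]#[CH:2]`. C2 is its terminal carbon and carries one hydrogen. C8 is the inner carbon and carries the methyl group. The sulfenic acid is `C1COC([S:7][OH:4])O1`. It has a five-membered ring with two oxygen atoms. The ring carbon between those oxygens holds S7. S7 holds O4, and O4 holds H4.

Now the other side, `[CH2:2]=[C:8](C)[S@@:7](=[O:4])C1OCCO1`. C8 carries the methyl group and S7, and it is double-bonded to C2. C2 carries the former H4 beside the hydrogen it had. S7 keeps the ring and keeps O4, and O4 has lost H4. The sulfur-oxygen bond is drawn single in the acid and double here. C2-C8 is drawn triple in the alkyne and double here. So H4 moves from O4 to C2, and S7 gains C8 as a new neighbour.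

As drawn, from left to right, this step is a syn addition of a sulfenic acid to an alkyne over five centres, giving the vinyl sulfoxide.

Next I fix my terms. Here the level is B3LYP-D3(BJ)/def2-SVP in the gas phase, energies are told in electronic energy and a barrier is measured from the complex of the two partners, save where something else is named. By bond order is meant the Wiberg bond order in the IAO basis. Along the path the bonds change in one stage.

I take up the path now. I keep my eye on H4, and on the new bond C8-S7. Once 24% of the stretch of the path in which the bonds change lies behind, the electronic energy at B3LYP-D3(BJ)/def2-SVP in the gas phase has come to 10.8 kcal/mol above the complex of the two partners; C2-H4 measures 1.73 Å (bond order 0.13), C8-S7 measures 2.59 Å (0.14), O4-H4 measures 1.01 Å (0.73).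

Where does the transition state lie? 48% of the stretch of the path in which the bonds change lies before the transition state.

How high does it stand? The calculation finds a barrier that comes to 16.3 kcal/mol above the complex of the two partners, in electronic energy at B3LYP-D3(BJ)/def2-SVP in the gas phase. Beside it stands a barrier that comes to 20.4 kcal/mol above the complex of the two partners, in electronic energy at ωB97M-V/def2-TZVP//B3LYP-D3(BJ)/def2-SVP in the gas phase.

How far have the three bonds come at that saddle point? At the transition state the three forming and breaking bonds stand, on average, at 41% of their change in bond order; under 40% counts as early and over 60% as late, so it is central; the per cent of the stretch measures something else, the place on the way.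

I go on along the path. I look at H4 once more, with O4-H4 in view, and again at C8-S7. Once 73% of the stretch of the path in which the bonds change lies behind, the electronic energy at B3LYP-D3(BJ)/def2-SVP in the gas phase has come to 2.5 kcal/mol above the complex of the two partners; C2-H4 measures 1.12 Å (bond order 0.82), C8-S7 measures 2.23 Å (0.64), O4-H4 measures 1.71 Å (0.11).

At 73% of that stretch the path is not yet at its end: the energy there lies 18.7 kcal/mol above the minimum at the product end of the path. The calculation gives a reaction energy of -16.2 kcal/mol between the minima at the two ends of the path, in electronic energy at B3LYP-D3(BJ)/def2-SVP in the gas phase.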